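`C[C:2]#[N+:3][CH-:8][C:4](C#N)=[C:5](C)[CH3:10]`

What stays put in both reactions: the chain C2, N3, C8, C4, C5, with a methyl group on C2 and two methyl groups on C5. One of those two is C10, and it holds H10. The reactants carry a formal plus on N3 and a formal minus on C8.

Cyano member: `C[C:2]#[N+:3][CH-:8][C:4](C#N)=[C:5](C)[CH3:10]>>C/[CH:2]=[N:3]/[CH:8]=[C:4](/C#N)[C:5](C)=[CH2:10]`

Trifluoromethyl member: `C[C:2]#[N+:3][CH-:8][C:4](C(F)(F)F)=[C:5](C)[CH3:10]>>C/[CH:2]=[N:3]/[CH:8]=[C:4](/C(F)(F)F)[C:5](C)=[CH2:10]`

Reading the drawings, H10-C2 forms and H10-C10 breaks in both. As drawn, C10-C5 rises to a double bond, C4-C8 rises to a double bond, C2-N3 drops to a double bond and C5-C4 drops to a single bond. The products carry no formal charges, and C10 ends up as a methylene end.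

The one difference is the group on C4: cyano in one member, trifluoromethyl in the other. C4 belongs to neither of the bonds that form or break. It stands two bonds from C10, through C5, and three bonds from C2, through C8 and N3. It does sit on both C5-C4 and C4-C8, though, and those two change as drawn.

Open questions for later me. Does swapping the group move the barrier at all, and in which direction? Does the swap reach H10-C10 and H10-C2? Does it reach the end of the step?

Barrier to begin with. Here the level is ωB97M-V/def2-TZVP//B3LYP-D3(BJ)/def2-SVP in the gas phase, energies are told in electronic energy and a barrier is measured from the reactant at its lowest located minimum, save where something else is named. For the swap itself, from the cyano member to the trifluoromethyl member the barrier in electronic energy above the reactant at its lowest located minimum at ωB97M-V/def2-TZVP//B3LYP-D3(BJ)/def2-SVP in the gas phase goes down by 1.9 kcal/mol, from 14.0 kcal/mol to 12.1 kcal/mol.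

Now each transition state, bond by bond. For all of this, bond orders are Wiberg bond orders in the IAO basis and charges are IAO charges, at B3LYP-D3(BJ)/def2-SVP. How far has H10-C10, the bond on the C10 side of the group, come in the cyano member, set against H10-C2? H10-C10 and H10-C2 are about equally far along at the transition state of the cyano member. And with trifluoromethyl on C4? At the transition state of the trifluoromethyl member, H10-C10 and H10-C2 are about equally far along.

Where on the path do the two saddle points sit? The transition state is central in both members.

Next, the two members side by side at the reacting atoms, H10, C10 and C2. Here the two members are about the same in the mean share of their change in bond order that the two forming and breaking bonds have made, the charge on H10, the charge on C10, the charge on C2 and the synchronicity, all at the transition state.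

Then the far end of the path, the neutral products with their methylene end at C10 and the new hydrogen on C2. For that end, the reaction energy in electronic energy between the reactant and the product, each at its lowest located minimum at ωB97M-V/def2-TZVP//B3LYP-D3(BJ)/def2-SVP in the gas phase for the trifluoromethyl member, -27.3 kcal/mol, is lower than that for the cyano member, -26.0 kcal/mol.

Last entry, to read beside the barrier pair above: the barrier in electronic energy above the reactant at its lowest located minimum at B3LYP-D3(BJ)/def2-SVP in the gas phase for the cyano member, 12.1 kcal/mol, is higher than that for the trifluoromethyl member, 9.0 kcal/mol.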